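The forecaster had the drawn structures, the bonds that change and the question asked, and it had no number from the calculation. The step as drawn is `c1cc(cc2c1[C@H](NC(=O)Nc1cccc3c1C[C@@H:1]([O:7][C:8](=[O:2])C)[CH2:9]C3)CC(C)(O2)C)F>>[C:8]([OH:2])(C)=[O:7].C1[C@@H](NC(Nc2c3C[CH:1]=[CH:9]Cc3ccc2)=O)c2c(OC1(C)C)cc(cc2)F`. This is a loss of acetic acid from an acetate. The acetate oxygen O7 is bonded to C1 of the partly saturated ring, C8 is the acetyl carbon, and O2 is its carbonyl oxygen. C9 is the ring carbon next to C1 and carries H9. O2-H9 forms, while O7-C1 and C9-H9 break. C1-C9 becomes a double bond, C8-O7 rises to a double bond, and C8-O2 turns into a single bond.

The forecaster reasoned that O2 would reach back for H9 in one intramolecular act. It argued that no outside base would take part in the gas phase. The forecaster expected cleavage of the carbon-oxygen bond to run ahead of hydrogen transfer. C1 should then gain carbocation character, and the acetate should take on carboxylate character. The forecaster judged that a secondary carbon would support this charge better than a primary one. It thought the aromatic ring would give C1 no direct help because a methylene group would stand between them. The urea and chroman parts were thought to lie too far off to matter much. The forecaster assumed that the syn arrangement would be within reach in the partly saturated ring. It reasoned that the new alkene would offer no conjugation gain at the transition state. From all this the forecaster guessed a figure for the electronic barrier of a secondary acetate. It expected O7-C1 to be heavily stretched at the saddle point because of ionic cleavage at a secondary centre. It expected C9-H9 to be moderately lengthened, with H9 in flight and nearer to C9 than full transfer would imply.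

Now the calculation. The origin of both geometries and energies is OrbMol v2 (a neural network potential). The potential aims to copy ωB97M-V/def2-TZVPD. Electronic energies were corrected by a small network taught on like steps at the potential's target DFT level. For the energies, gas-phase electronic energy is meant, counted from the minimum at the start of the path. The step has an activation barrier of 47.4 kcal/mol. The blind forecast of 47.0 kcal/mol for the barrier turned out 0.4 kcal/mol too low. Next comes an energy of reaction of 8.7 kcal/mol from start to end of the path, with the products still together as one complex. The path began from a single initial conformer.

Now the lengths, with the carbon-oxygen bond. The optimised structures put O7-C1 at 1.45 Å at the start of the path and O7-C1 at 2.06 Å in the transition structure. The forecast of 2.15 Å for O7-C1 was 0.09 Å too long. For the new bond to hydrogen, the calculation gives O2-H9 at 1.35 Å at the transition state and O2-H9 at 0.97 Å at the path's product end.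

GFN2-xTB yielded the Wiberg bond orders. The hydrogen in transfer and the leaving oxygen come with a bond order of 0.32 for O2-H9 in the transition state, a bond order of 0.28 for O7-C1 and a bond order of 0.49 for C9-H9. The acetyl unit and the new alkene show a bond order of 1.41 for C8-O2, a bond order of 1.48 for C8-O7 and a bond order of 1.38 for C1-C9.

One length remains, on the carbon that gives up H9. The two structures have C9-H9 of length 1.09 Å in the path's first minimum and C9-H9 at 1.28 Å at the saddle. The guess of 1.29 Å for C9-H9 proved 0.01 Å too long. Zero-point energy is not part of the electronic energies, while a hydrogen moves in this step.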